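The forecaster had the two drawn structures, the list of bonds that change, and the method and medium to be used. It had no geometry, no energy and no frequency. The starting material is `O=C[C@]1(CO)[CH2:1][NH:6]1`, a three-membered ring made of one nitrogen and two carbons. One ring carbon is quaternary and carries a formyl group and a hydroxymethyl group. The other ring carbon is C1, which holds H1, and its ring neighbour is N6. The product is `O=C[C@]1(CO)[CH-][NH2+]1`. In the labelled form the whole step is `O=C[C@@]1(CO)[NH:6][CH2:1]1>>O=C[C@@]1(CO)[NH2+:6][CH-:1]1`.

Reading the drawings is simple enough. C1-H1 breaks and N6-H1 forms. C1 and N6 are already joined to each other, so the hydrogen moves between two bonded neighbours and the reacting atoms make a ring of three. The ring itself stays closed on both sides of the arrow. The product is drawn with a negative formal charge on C1 and a positive formal charge on N6, where the starting material has no formal charges at all.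

From there the forecaster reasoned toward the barrier along two lines. It argued that a hydrogen bridging two atoms that are already bonded would have to do so at very acute angles, and that the overlap of the forming and breaking bonds should therefore be poor. It also expected the step to cost a great deal of energy overall, since the forecaster thought the negative charge on C1 would have nothing nearby to spread into. In the forecaster's view the formyl and hydroxymethyl groups would be spectators, cut off from C1 by the quaternary carbon. On both counts it expected a very high barrier.

For the look of the transition state, the forecaster reasoned that a step so costly in energy should have a transition state like the product. It therefore expected a late transition state, with H1 already close to N6 and the bond to C1 considerably stretched. The forecaster thought the small ring would keep the three-centre arrangement compact, and that this should shorten the distances slightly.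

Now to the geometry that the calculation gives. The hydrogen starts from C1-H1 measuring 1.09 Å at the reactant end of the path, and it ends in N6-H1 measuring 1.02 Å at the product end of the path. Between these two, the saddle point shows 1.19 Å for N6-H1 and 1.35 Å for C1-H1 at the transition state. It carries a single imaginary frequency of 1381i cm-1, and the path has a single stage.

How far along are the two bonds at that point? A word on terms is needed here: by bond order is meant the Wiberg bond order in the IAO basis, by charge the IAO charge, at B3LYP-D3(BJ)/def2-SVP. The calculation finds N6-H1 with a bond order of 0.49 at the transition state and C1-H1 with a bond order of 0.40. Expressed as progress, on average the two forming and breaking bonds stand at 56% of their change in bond order. The charges tell where the electrons sit while the hydrogen is in transit. The carbon goes from a charge of -0.14 e on C1 at the reactant end of the path to a charge of -0.37 e on C1 at the transition state. The hydrogen goes from a charge of 0.15 e on H1 at the reactant end of the path to a charge of 0.28 e on H1 at the transition state. The nitrogen goes from a charge of -0.39 e on N6 at the reactant end of the path to a charge of -0.37 e on N6 at the transition state.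

The next question is how high the saddle point lies. For the convention, what follows is electronic energy at M06-2X/def2-TZVP on geometries from B3LYP-D3(BJ)/def2-SVP in the gas phase wherever nothing else is named, with each barrier counted from the minimum at the reactant end of the path. The calculation gives a 65.0 kcal/mol barrier in electronic energy above the minimum at the reactant end of the path at M06-2X/def2-TZVP//B3LYP-D3(BJ)/def2-SVP in the gas phase. For the step as a whole it gives a reaction energy of 40.3 kcal/mol in electronic energy between the minima at the two ends of the path at M06-2X/def2-TZVP//B3LYP-D3(BJ)/def2-SVP in the gas phase. As a check across methods, on this one geometry the barrier in electronic energy above the minimum at the reactant end of the path in the gas phase comes to 64.0 kcal/mol at B3LYP-D3(BJ)/def2-SVP, 63.1 kcal/mol at ωB97M-V/def2-TZVP and 65.0 kcal/mol at M06-2X/def2-TZVP.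

That leaves the four guesses, taken one at a time. On the height of the climb, the blind forecast of 72.0 kcal/mol for the barrier in electronic energy above the minimum at the reactant end of the path at M06-2X/def2-TZVP//B3LYP-D3(BJ)/def2-SVP in the gas phase came out 7.0 kcal/mol too high. On where the saddle point sits along the path, the blind forecast that the transition state would be late does not hold: the transition state is central. On the new bond to nitrogen, the blind forecast of 1.30 Å for N6-H1 at the transition state came out 0.11 Å too long, which counts as a hit. On the old bond to carbon, the forecast of 1.38 Å for C1-H1 came out 0.03 Å too long, which counts as a hit.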